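A: Start with the drawn reactant, `C[c:3]1[n:8][c:7](N)[c:1](C)o1`, a five-membered ring holding one oxygen and one nitrogen. C3 carries a methyl group and sits between the ring oxygen and N8. C1 carries the other methyl group and sits between the oxygen and C7. C7 bears the amino group and is joined to N8.

B: And the product?

A: `C[C:3]12[N:8]=[C:7](N)[C:1]1(C)O2`. No bond of the ring is cut. C3-C1 forms across the ring, so the oxygen ends in a ring of three atoms with C3 and C1. The remaining four atoms, C3, C1, C7 and N8, make a four-membered ring, and the double bond drawn in it is C7-N8.

B: What would one say of this from the structures alone?

A: The forecaster reasoned that the flat ring gives up its delocalization and that the amino group stabilizes the reactant above the product. It reasoned that a four-electron closure across a ring should be electronically disfavoured as a thermal process. The forecaster concluded that the barrier should be very high.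

B: And the position of the transition state?

A: The forecaster judged the product to lie high above the reactant, so the transition state should look like the product. It expected a single motion without an intermediate, since only one bond forms and the pi electrons should reorganize along with it.

B: Then conventions, please.

A: For what comes next, energies are given in electronic energy at B3LYP-D3(BJ)/def2-SVP in the gas phase, unless something else is named, and a barrier is counted from the minimum at the reactant end of the path. Also, the charges are IAO charges and the bond orders are of Wiberg's kind, in the IAO basis.

B: Where do C3 and C1 stand near the start of the stretch?

A: The calculation gives this much: at 8% of the stretch of the path in which the bonds change the electronic energy at B3LYP-D3(BJ)/def2-SVP in the gas phase is 85.4 kcal/mol above the minimum at the reactant end of the path, with C3-C1 at 1.86 Å (bond order 0.23).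

B: Where is the top of the path?

A: By the calculation, the transition state lies at 17% of the stretch of the path in which the bonds change. The calculation puts there an 86.3 kcal/mol barrier in electronic energy above the minimum at the reactant end of the path at B3LYP-D3(BJ)/def2-SVP in the gas phase. A second level on the same geometry gives an 82.3 kcal/mol barrier in electronic energy above the minimum at the reactant end of the path at ωB97M-V/def2-TZVP//B3LYP-D3(BJ)/def2-SVP in the gas phase.

B: How does that sit with the height guessed from the structures?

A: On the height, the blind forecast of 68.0 kcal/mol for the barrier in electronic energy above the minimum at the reactant end of the path at B3LYP-D3(BJ)/def2-SVP in the gas phase came out 18.3 kcal/mol too low.

B: Look at the same pair of carbons beyond the top.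

A: There the calculation shows that at 27% of the stretch of the path in which the bonds change the electronic energy at B3LYP-D3(BJ)/def2-SVP in the gas phase is 85.5 kcal/mol above the minimum at the reactant end of the path, with C3-C1 at 1.78 Å (bond order 0.49).

B: How far along is the new bond at its midpoint of change?

A: In the calculation, C3-C1 reaches half of its change at 29% of the stretch of the path in which the bonds change.

B: Then the verdict on position.

A: On the position, the blind forecast that the transition state would be late does not hold: judged by how far the bond changes have come, the transition state is early.

B: And the number of stages?

A: On the shape of the path, the forecast that the path would run in one stage holds: the path has a single stage.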